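`Cl[C:6]#[N+:2][N-:1]c1ccccc1.CS(=O)(=O)[C:4]#[N:7]`

Only one thing separates these two reactions: the group on C6, a chlorine atom in the chloro member and a hydrogen atom in the hydrogen member. The chloro member is drawn as `Cl[C:6]#[N+:2][N-:1]c1ccccc1.CS(=O)(=O)[C:4]#[N:7]>>CS(=O)(=O)[c:4]1[n:1](-c2ccccc2)[n:2][c:6](Cl)[n:7]1`. The hydrogen member starts from `C#[N+][N-]c1ccccc1` and meets the same second molecule, `CS(=O)(=O)C#N`.

Where does the change sit? C6 is itself a reacting atom, and the varied group stands directly on it. In this step C6-N7 forms, N1-C4 forms as well, and a ring of five atoms closes. N1 stands two bonds from C6 in the reactant. A careful reader has several things to establish before saying anything about this group. Does it alter the barrier at all? Does it touch only the bond at its own atom, or the bond at the other end too? And what happens to the energy of the whole step?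

What follows is electronic energy at ωB97M-V/def2-TZVP on geometries from B3LYP-D3(BJ)/def2-SVP in the gas phase wherever nothing else is named, with each barrier counted from the separated molecules. For the barrier itself, from the hydrogen member to the chloro member the barrier in electronic energy above the separated molecules at ωB97M-V/def2-TZVP//B3LYP-D3(BJ)/def2-SVP in the gas phase goes down by 1.3 kcal/mol, from 2.2 kcal/mol to 0.9 kcal/mol.

That figure is silent on structure. What has to be known next is where the atoms stand at the saddle point of each member. The charges are IAO charges and the bond orders are of Wiberg's kind, in the IAO basis, at B3LYP-D3(BJ)/def2-SVP.

The bond to examine at the outset is the one at the substituted atom. How long is C6-N7 in each member? In the optimised structures, C6-N7 at the transition state of the chloro member, 2.33 Å, is longer than that bond at the transition state of the hydrogen member, 2.28 Å. Does the other new bond respond as well? N1-C4 at the transition state of the chloro member, 2.24 Å, is longer than that bond at the transition state of the hydrogen member, 2.20 Å.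

Distances between the two ends of one structure deserve a look too. C6-N7 at the transition state of the hydrogen member, 2.28 Å, is longer than N1-C4, 2.20 Å, and N1-C4 at the transition state of the chloro member, 2.24 Å, is shorter than C6-N7, 2.33 Å. Yet a distance alone cannot tell how much of a bond has been made. Which of the two new bonds has come further in each member? At the transition state of the hydrogen member, N1-C4 and C6-N7 are about equally far along, and N1-C4 and C6-N7 are about equally far along at the transition state of the chloro member. And where on the path do the two saddle points stand? The transition state is early in both members.

Now the charges, beginning with the atom that carries the group. What sits on C6? The charge on C6 at the transition state of the hydrogen member, -0.07 e, is more negative than that at the transition state of the chloro member, -0.01 e. And on N1, N7 and C4? The two members are about the same in the charge on N1, the charge on N7 and the charge on C4, all at the transition state.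

Where does each step end? The reaction energy in electronic energy between the separate, relaxed molecules of the two sides at ωB97M-V/def2-TZVP//B3LYP-D3(BJ)/def2-SVP in the gas phase for the chloro member, -96.1 kcal/mol, is lower than that for the hydrogen member, -91.3 kcal/mol.

One check remains, and it concerns the method that produced the geometries. Does the comparison of the barriers look any different there? The barrier in electronic energy above the separated molecules at B3LYP-D3(BJ)/def2-SVP in the gas phase for the hydrogen member, -3.8 kcal/mol, is higher than that for the chloro member, -5.6 kcal/mol.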